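`NC(O)([C:7](O)=[O:4])[C:9](N)([OH:2])[CH3:3]`

Start from the ring: at the transition state the reacting atoms C7, O4, H2, O2, C9 and C3 make a ring of six atoms, and the reaction as drawn is `NC(O)([C:7](O)=[O:4])[C:9](N)([OH:2])[CH3:3]>>NC(O)([C:7](O)([OH:4])[CH3:3])[C:9](N)=[O:2]`. The steps of one class all share one pattern of changing bonds between the same elements; in this step a carbon-carbon bond forms, a hydrogen-oxygen bond forms, a carbon-carbon bond breaks, a hydrogen-oxygen bond breaks, a carbon-oxygen single bond becomes a double bond and a carbon-oxygen double bond becomes a single bond; the members are steps that start from one molecule, taken from two public data sets and computed anew. Of a structure only the changing bonds, and which of them have an atom in common, decide on membership; 10 non-hydrogen atoms is the largest member's size.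

The reactant is a neutral open chain of four carbons. One end is a carboxylic acid group: C7 is its carbon, double-bonded to O4 and carrying a hydroxyl group. The other end is the methyl group C3, attached to C9. C9 carries an amino group and the hydroxyl group O2-H2, and its remaining bond goes to an unlabelled carbon in the middle of the chain. That middle carbon links C9 to C7 and bears an amino group and a hydroxyl group of its own.

The carbon-carbon bond that breaks is C3-C9, the one holding the methyl group on C9. The one that forms is C7-C3, from that same methyl carbon to the acid carbon. The hydrogen in play is H2, on O2: O2-H2 breaks and O4-H2 forms. In the same step C9-O2 rises to a double bond and C7-O4 drops to a single bond.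

New in the product: C7 bears the methyl group and two hydroxyl groups, one of them O4-H2, and C9 is an amide carbon, double-bonded to O2 and still carrying its amino group.

Measured from the minimum at the reactant end of the path, the two barriers share one level, B3LYP-D3(BJ)/def2-SVP in the gas phase, which also gave geometries and harmonic frequencies; in this class one molecule passes through the saddle point. Zero-point energy is what a molecule's vibrations keep at absolute zero; a barrier takes in its change from starting point to saddle point. This step's barrier is 55.1 kcal/mol in electronic energy and 51.7 kcal/mol with zero-point energy: a correction of -3.4 kcal/mol. 162 of this class's steps give a median correction of -3.3 kcal/mol; their middle four fifths span -4.6 kcal/mol to -2.2 kcal/mol; the step told here lies inside that range. To estimate a further step of this class, take 3.3 kcal/mol off its electronic barrier and expect to be within 1.3 kcal/mol, as for at least four in five counted steps. Here: 51.8 kcal/mol with the median correction, 51.7 kcal/mol by the calculation: 0.1 kcal/mol apart, inside the margin.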